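`CC(C)(C)[C:5]1=[C:9](Cl)[CH2:3][N:4]=[N:8][CH2:7]1`

Look at what sits on the ring before anything else: a tert-butyl group on C5, a chlorine on C9, and nothing but hydrogens on C3 and C7. Here is the step as drawn, with the reacting atoms labelled: `CC(C)(C)[C:5]1=[C:9](Cl)[CH2:3][N:4]=[N:8][CH2:7]1>>CC(C)(C)[C:5]([C:9](Cl)=[CH2:3])=[CH2:7].[N:4]#[N:8]`. What do you have in front of you? The ring as drawn is six-membered. C5 and C9 share the carbon-carbon double bond, and N4 and N8 share the nitrogen-nitrogen double bond. Each nitrogen is tied by a single bond to a methylene carbon, N4 to C3 and N8 to C7. C3 is bonded to C9, and C7 is bonded to C5, so the two substituted carbons stand between the two methylene carbons.

Which bonds have to change? Two bonds break, C3-N4 and C7-N8. N8-N4 rises to a triple bond, and the two nitrogens leave as `N#N`. C3-C9 rises to a double bond, C5-C7 rises to a double bond, and C9-C5 drops to a single bond. What remains is the diene `[CH2:3]=[C:9](Cl)[C:5](=[CH2:7])C(C)(C)C`, with the chlorine still on C9, the tert-butyl group still on C5, and C3 and C7 as its two methylene ends. The step drawn here, read from left to right, is a retro-Diels-Alder loss of dinitrogen from a 3,6-dihydropyridazine to a diene.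

Now, what might you foresee from these structures alone? A forecaster tried exactly that. The forecaster reasoned that neither group was bonded directly to a breaking bond. The forecaster expected small effects from both groups, and it reasoned that they would be much the same at the two breaking bonds. C3-N4 and C7-N8 should therefore lengthen in near-synchrony. The forecaster expected one concerted stage through a single transition state, with no hidden intermediate. The forecaster reasoned that the new nitrogen-nitrogen triple bond would make the step strongly exothermic, and that the transition state should therefore be early. The forecaster thought the barrier would be low, and it guessed a figure for it.

Now you walk the path yourself, from the reactant end onward. What follows is electronic energy at B3LYP-D3(BJ)/def2-SVP in the gas phase wherever nothing else is named, with each barrier counted from the minimum at the reactant end of the path. The charges are IAO charges and the bond orders are of Wiberg's kind, in the IAO basis.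

Where do C3-N4 and C7-N8 stand on the climb? Look at the length and the bond order of each. At 3% of the stretch of the path in which the bonds change the electronic energy at B3LYP-D3(BJ)/def2-SVP in the gas phase is 3.5 kcal/mol above the minimum at the reactant end of the path, with C3-N4 at 1.58 Å (bond order 0.89), C7-N8 at 1.58 Å (0.89).

Next, find the top. Where does it lie? The transition state lies at 29% of the stretch of the path in which the bonds change. The climb to that saddle point is a barrier in electronic energy above the minimum at the reactant end of the path at B3LYP-D3(BJ)/def2-SVP in the gas phase that comes to 11.5 kcal/mol. Right beside it stands a barrier in electronic energy above the minimum at the reactant end of the path at ωB97M-V/def2-TZVP//B3LYP-D3(BJ)/def2-SVP in the gas phase that comes to 14.5 kcal/mol. On the height, the blind forecast of 25.0 kcal/mol for the barrier in electronic energy above the minimum at the reactant end of the path at B3LYP-D3(BJ)/def2-SVP in the gas phase lies 13.5 kcal/mol over the calculated value.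

Do the two carbon-nitrogen bonds change together, or one after the other? Compare them at the saddle point. At the transition state, C7-N8 and C3-N4 are about equally far along. Then take each bond over the whole stretch. C3-N4 reaches half of its change at 35% of the stretch of the path in which the bonds change. C7-N8 reaches half of its change at 35% of that stretch. The blind forecast that the two bonds would change together along the path holds: along the path C7-N8 and C3-N4 change together.

What about the shape of the path? The forecast that the path would run in one stage holds: along the path the bonds change in one stage.

Then there is the place of the saddle point in the bond changes. The forecast that the transition state would be early does not hold: judged by how far the bond changes have come, the transition state is central.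

Now go on beyond the top and read the same two bonds once more, length and bond order again. At 74% of the stretch of the path in which the bonds change the electronic energy at B3LYP-D3(BJ)/def2-SVP in the gas phase is 9.4 kcal/mol below the minimum at the reactant end of the path, with C3-N4 at 2.30 Å (bond order 0.11), C7-N8 at 2.30 Å (0.11). At 74% of that stretch the path is not yet at its end: the energy there lies 23.1 kcal/mol above the minimum at the product end of the path. The step has a -32.5 kcal/mol reaction energy in electronic energy between the minima at the two ends of the path at B3LYP-D3(BJ)/def2-SVP in the gas phase.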